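A phenyl group and a pyridine ring sit on neighbouring carbons of a small ring ketone, with the pyridine ring on the carbon next to the carbonyl: `O=[C:3]1[CH:6]=[C:5](c2ccccc2)[C@H:2]1c1cccnc1>>O=[C:3]=[CH:6]/[C:5](c1ccccc1)=[CH:2]\c1cccnc1`. The step drawn here, read from left to right, is an electrocyclic ring opening of a cyclobutenone to a vinylketene.

The molecule on the left is a ketone built on a four-membered ring, and that ring holds one carbon-carbon double bond. By label, C3 is the carbonyl carbon and C6 is a ring carbon with one hydrogen, joined by the double bond to C5. C5 carries the phenyl group. C2 closes the ring between C5 and C3; it carries one hydrogen and the pyridine ring, which is joined at the position meta to its nitrogen. C2 is also the one stereocentre of this molecule, drawn with a defined hand.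

The molecule on the right is an open chain running from the oxygen through C3, C6 and C5 to C2. C3 now carries two double bonds, one to oxygen and one to C6. At the other end of the chain, C2 is an alkene carbon, and the stereocentre is gone.

The bond lost is C3-C2, between the carbonyl carbon and the carbon bearing the pyridine ring. No two atoms that were apart on the left are bonded on the right. C3-C6 rises to a double bond. C5-C2 rises to a double bond. C6-C5 drops to a single bond.

The comparison is of electronic energies in the gas phase; only the level of the energy changes: the geometries are those of B3LYP-D3(BJ)/def2-SVP; each reaction energy is taken between the minima at the two ends of the path. From B3LYP-D3(BJ)/def2-SVP to B3LYP-D3(BJ)/def2-TZVP this step's reaction energy goes from 0.3 kcal/mol to -1.6 kcal/mol: a shift of -1.9 kcal/mol; so the reaction energy changes sign with the level. Within the class, over 127 counted steps, the median shift is -1.7 kcal/mol and eight of ten fall between -2.2 kcal/mol and -1.0 kcal/mol; this step is among those counted and lies inside that span. As to a further step of the class, the reaction energy at B3LYP-D3(BJ)/def2-TZVP is estimated as the one at B3LYP-D3(BJ)/def2-SVP less 1.7 kcal/mol; the margin is 0.7 kcal/mol, that span's farthest reach from its median; such a margin covers the move from one level to the other and says nothing of the error left at the second. This step by the rule: 0.3 kcal/mol less 1.7 kcal/mol comes to -1.4 kcal/mol, where B3LYP-D3(BJ)/def2-TZVP gives -1.6 kcal/mol, 0.2 kcal/mol away, inside the margin. This step's reaction energy is better taken from ωB97M-V/def2-TZVP, which on the same geometries gives +2.1 kcal/mol. Whether the step is uphill or downhill therefore depends on the level.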